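`C=C1[CH:1]([NH:7][C:6](N)=O)[CH:9]1C`

The bonds to make and break all lie among C1, N7, C6 and C9 in `C=C1[CH:1]([NH:7][C:6](N)=O)[CH:9]1C>>[H]/[N:7]=[CH:1]\C(=C)[CH:9](C)[C:6](N)=O`. The bonds that change in this step: a carbon-carbon bond forms, a carbon-carbon bond breaks, a carbon-nitrogen bond breaks and a carbon-nitrogen single bond becomes a double bond; the members of its class, steps that start from one molecule, drawn from two public data sets and recomputed here, share this pattern. For the class it counts which bonds change and which of them share an atom, nothing else in the molecule; no member has more than 10 non-hydrogen atoms.

The reactant is a methylenecyclopropane: a three-membered ring of C1, C9 and a third carbon that carries an exocyclic methylene group. C1 bears one hydrogen and the urea nitrogen N7, while C9 bears one hydrogen and a methyl group. N7 bears one hydrogen and is joined to the urea carbon C6, which carries the carbonyl oxygen and a terminal amino group. In this step C9-C1 breaks, and that opens the ring. C6-N7 breaks as well, C9-C6 forms, and C1-N7 rises to a double bond. At the saddle point the reacting atoms C1, N7, C6 and C9 form a ring of four atoms. The product is an open chain with an imine at C1 and N7 and a primary amide on C9. The imine carbon C1 now bears one hydrogen and the carbon with the methylene group, and the imine nitrogen N7 bears one hydrogen.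

Electronic energies in the gas phase, barriers from the minimum at the reactant end of the path; both levels on geometries from B3LYP-D3(BJ)/def2-SVP. Between M06-2X/def2-TZVP and ωB97M-V/def2-TZVP this step's barrier moves by -1.4 kcal/mol: from 87.1 kcal/mol to 85.7 kcal/mol. Among the 162 steps of its class computed alike the median move is -0.3 kcal/mol; between -1.4 kcal/mol and +1.0 kcal/mol lie eight of ten: this step lies at the lower edge of that span. In the median the class hardly moves, by -0.3 kcal/mol: what matters is the allowance; for a next step computed alike expect the barrier at ωB97M-V/def2-TZVP within 1.3 kcal/mol of its barrier at M06-2X/def2-TZVP plus the class's median: in the class itself that held for eight of ten or more of the steps. 1.4 kcal/mol is this step's miss with nothing added, 1.1 kcal/mol its miss with the median added (87.1 kcal/mol gives 86.8 kcal/mol, against 85.7 kcal/mol at ωB97M-V/def2-TZVP); the second is within the allowance. This step is itself among the 162 steps counted.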